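`C1CCC([C:8]([CH2:9][O:6][CH:3]=[CH2:4])=[CH2:5])C1`

Let us put the bonds on the board. C4-C5 forms, and O6-C9 breaks. Around these two, C3-O6 rises to a double bond, C9-C8 rises to a double bond, C4-C3 drops to a single bond and C8-C5 drops to a single bond. We draw the reactant as `C1CCC([C:8]([CH2:9][O:6][CH:3]=[CH2:4])=[CH2:5])C1`: a vinyl group, C3 and C4, hangs on O6, and O6 is tied through the methylene C9 to C8, which carries the methylene end C5 and a cyclopentyl ring. The product is `C1CCC([C:8](=[CH2:9])[CH2:5][CH2:4][CH:3]=[O:6])C1`: an aldehyde at C3, a chain running from C3 through C4 and C5 to C8, and the alkene now between C8 and C9. The cyclopentyl ring takes no part in the bond changes.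

At the saddle point the reacting atoms C3, C4, C5, C8, C9 and O6 form a ring of six atoms, and the calculation finds it as a chair.

Now we need energies, and we need to say what they mean. For everything that comes next, the level is B3LYP-D3(BJ)/def2-SVP in the gas phase and the energies are given in electronic energy, unless something else is named; a barrier is counted from the reactant at its lowest located minimum.

How high is the climb to that chair? On its own geometries we obtain a barrier in electronic energy above the reactant at its lowest located minimum at B3LYP-D3(BJ)/def2-SVP in the gas phase that comes to 28.2 kcal/mol. And where does the aldehyde end up? The computed answer is a reaction energy in electronic energy between the separate, relaxed molecules of the two sides at B3LYP-D3(BJ)/def2-SVP in the gas phase that comes to -15.9 kcal/mol.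

What does the number look like when the other levels are applied as single points to the same set of optimised structures, saddle point and minima alike? We begin by leaving out the dispersion term, which yields a barrier in electronic energy above the reactant at its lowest located minimum at B3LYP/def2-SVP//B3LYP-D3(BJ)/def2-SVP in the gas phase that comes to 31.7 kcal/mol. Said from the other side, at B3LYP-D3(BJ)/def2-SVP, in electronic energy, the D3(BJ) dispersion term lowers the barrier, counted from the reactant at its lowest located minimum, by 3.6 kcal/mol.

Next we keep the dispersion term and exchange the basis set, and the result is a barrier in electronic energy above the reactant at its lowest located minimum at B3LYP-D3(BJ)/6-31G(d)//B3LYP-D3(BJ)/def2-SVP in the gas phase that comes to 25.9 kcal/mol. Against the geometry's own level, in electronic energy in the gas phase, the change from B3LYP-D3(BJ)/def2-SVP to B3LYP-D3(BJ)/6-31G(d)//B3LYP-D3(BJ)/def2-SVP lowers the barrier, counted from the reactant at its lowest located minimum, by 2.2 kcal/mol. The reaction energy at this level appears as a reaction energy in electronic energy between the separate, relaxed molecules of the two sides at B3LYP-D3(BJ)/6-31G(d)//B3LYP-D3(BJ)/def2-SVP in the gas phase that comes to -17.1 kcal/mol.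

Then we turn to the two remaining levels. With the first of them we have a barrier in electronic energy above the reactant at its lowest located minimum at ωB97X-D/6-311+G(d,p)//B3LYP-D3(BJ)/def2-SVP in the gas phase that comes to 33.2 kcal/mol. As for the shift, in electronic energy in the gas phase, the change from B3LYP-D3(BJ)/def2-SVP to ωB97X-D/6-311+G(d,p)//B3LYP-D3(BJ)/def2-SVP raises the barrier, counted from the reactant at its lowest located minimum, by 5.0 kcal/mol. With the second we write down a barrier in electronic energy above the reactant at its lowest located minimum at ωB97X-D/def2-TZVP//B3LYP-D3(BJ)/def2-SVP in the gas phase that comes to 34.2 kcal/mol. Here, in electronic energy in the gas phase, the change from B3LYP-D3(BJ)/def2-SVP to ωB97X-D/def2-TZVP//B3LYP-D3(BJ)/def2-SVP raises the barrier, counted from the reactant at its lowest located minimum, by 6.0 kcal/mol.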